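How far along its path does the saddle point of `Fc1cccc(/[CH:4]=[S+:9]/[O-:2])c1.CS[CH:8]=[CH2:1]>>CS[C@H:8]1[O:2][S:9][C@H:4](c2cccc(F)c2)[CH2:1]1` lie, and does this step go with others of its kind?

Let us begin with what the drawing shows at the reacting atoms. C4 bears one hydrogen and a phenyl ring, and that ring carries a fluorine meta to C4. C4 is double-bonded to S9, and S9 bears O2; the drawing puts a formal positive charge on S9 and a formal negative charge on O2. That molecule is `Fc1cccc(/[CH:4]=[S+:9]/[O-:2])c1`. The other molecule, `CS[CH:8]=[CH2:1]`, is an alkene. Its C8 bears a methylthio group and one hydrogen, and its C1 is a methylene end with two hydrogens. Notice that two sulfur atoms appear in this step: S9, which reacts, and the methylthio sulfur, which has no label and keeps its place on C8.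

As drawn, from left to right, this step is a 1,3-dipolar cycloaddition of a sulfine (a thiocarbonyl oxide) to an alkene.

Now, what has to change between the two sides? Two bonds form. C4-C1 joins the carbon of the sulfine to the methylene end, and O2-C8 joins the oxygen of the sulfine to the carbon bearing the methylthio group. Read this pairing off the labels with care. The product is `CS[C@H:8]1[O:2][S:9][C@H:4](c2cccc(F)c2)[CH2:1]1`: C8 carries both O2 and the methylthio group, while C4 keeps its hydrogen and its phenyl ring and has C1 as a new neighbour. In the same step C4-S9 drops to a single bond, and C1-C8 drops to a single bond. O2-S9 is drawn as a single bond on both sides. In the product S9 has two single bonds, to O2 and to C4, and neither S9 nor O2 shows a formal charge. Follow the atoms round the product: O2, S9, C4, C1, C8 and back to O2 make a closed ring. C4 and C8 each have four different neighbours there, and both are drawn as stereocentres.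

Which atoms does each molecule bring? The sulfine brings C4, S9 and O2, with S9 as the middle atom and C4 and O2 as the two ends; the alkene brings C1 and C8. At the saddle point these reacting atoms form a ring of five atoms, and its shape is exo, with the methylthio group as the reference group.

Energies are electronic, at B3LYP-D3(BJ)/def2-SVP in the gas phase, counted from the complex of the two partners; how far a bond has come means the share made of its change in Wiberg bond order between the path's two ends. 13.3 kcal/mol is the barrier, -32.8 kcal/mol the reaction energy. The saddle point has C4-C1 at 2.05 Å (bond order 0.48) and O2-C8 at 2.41 Å (bond order 0.23). On the mean the two forming bonds have come 35% of their way at the saddle point; the 511 steps of its class computed alike show a median of 37%, eight of ten between 33% and 39%: this step lies inside that span. Cut in two at their median reaction energy, -32.1 kcal/mol, these steps part so: the more downhill half has its saddle points at a median of 35%, the other half at 38%: in this class the bonds have come less far at the saddle points of the more downhill steps; this step is of the more downhill half. Its class beside two others computed alike, in the order of their median reaction energies; each gives that median and the median of how far the bonds have come at the saddle points: a 1,3-dipolar cycloaddition of a nitrile ylide to a nitrile, 37 steps: -58.2 kcal/mol, 23%; this step's class, 511 steps: -32.1 kcal/mol, 37%; an ester pyrolysis (syn elimination of an acid from a carboxylic or carbonic ester), 220 steps: +8.8 kcal/mol, 53%. On a next step of this step's class allow for 4 points to either side of the class's median: eight of ten or more of its steps lie within that; less far the more downhill that next step is. At the more reliable ωB97M-V/def2-TZVP the median reaction energy for this step's class would be about -28 kcal/mol in place of -32.1 kcal/mol.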